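`N#Cc1cccc(-c2ccc(-[c:7]3[n:5][s:6][c:2](=O)[o:9]3)o2)c1`

The bonds to be made and broken among the labelled atoms C7, N5, S6, C2 and O9 are read from the reaction as drawn: `N#Cc1cccc(-c2ccc(-[c:7]3[n:5][s:6][c:2](=O)[o:9]3)o2)c1>>N#Cc1cccc(-c2ccc([C:7]#[N+:5][S-:6])o2)c1.O=[C:2]=[O:9]`. The step drawn here, read from left to right, is a loss of carbon dioxide from a 1,3,4-oxathiazol-2-one to a nitrile sulfide. Two bonds of the five-membered ring must break, C7-O9 and S6-C2, and no bond forms between atoms that are unbonded in the reactant. The reactant is one neutral molecule with three rings in a row. A benzene ring carries a cyano group and, meta to it, a furan ring. That furan ring is joined to the benzene ring through a carbon next to its oxygen, and the other carbon next to that oxygen carries the heterocycle. The heterocycle runs C7, N5, S6, C2, O9 and back to C7. C7 bears the furan ring and is bonded to N5 and O9. N5 has C7 and S6 as its two neighbours and carries no substituent. S6 is bonded to N5 and C2. C2 bears an exocyclic carbonyl oxygen and is bonded to S6 and O9, and O9 links C2 to C7. C2-O9 rises to a double bond. C2, O9 and the carbonyl oxygen leave as one unit, carbon dioxide, in which C2 has a double bond to each oxygen. C7, N5 and S6 stay on the furan ring as an open chain, held by the nitrogen-sulfur bond. New in the nitrile sulfide is the triple bond C7-N5, with a formal positive charge on N5 and a formal negative charge on the terminal S6. The cyano group, the benzene ring and the furan ring are drawn alike on both sides. Both barriers count from the reactant at its lowest located minimum, at B3LYP-D3(BJ)/def2-SVP, with geometries and harmonic frequencies of that level, as an ideal gas at 298.15 K and 1 atm; in this class one molecule passes through the saddle point. A Gibbs free energy of activation adds to the electronic barrier the changes in zero-point energy, thermal enthalpy and, times minus the temperature, entropy. The barrier goes from 35.6 kcal/mol in electronic energy to 31.8 kcal/mol in free energy: by -3.8 kcal/mol. The entropy term alone comes to -2.2 kcal/mol: a single molecule keeps its translation and nearly all its rotation on the way to the saddle point. In the 197 reactions counted for this class the median correction is -3.4 kcal/mol, four in five from -4.0 kcal/mol to -2.9 kcal/mol; here it lies inside that range. Taking 3.4 kcal/mol off the electronic barrier of each of these reactions gave the one in free energy to within 0.6 kcal/mol in at least four cases in five: the margin to keep. 35.6 kcal/mol less 3.4 kcal/mol leaves 32.2 kcal/mol; computed: 31.8 kcal/mol; the gap, 0.4 kcal/mol, lies inside the margin. On the same geometries the more reliable ωB97M-V/def2-TZVP gives this step an electronic barrier of 44.1 kcal/mol.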